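`F[C:1]([CH:9]=[CH2:8])=[CH2:6].C[C:2]1=[CH:7]CCC1=O`

The diene `[CH2:8]=[CH:9][C:1](=[CH2:6])F` carries fluorine on C1 and is common to both reactions. Its partner is a ring ketone whose double bond C2-C7 stands next to the carbonyl carbon: `C[C:2]1=[CH:7]CCC1=O` in the methyl member and `O=C1CC[CH:7]=[C:2]1Br` in the bromo member. The one change is the group on C2, and C2 is itself a reacting atom: it gains the new bond to C8. Two new bonds form, C8-C2 and C6-C7, in a ring of six reacting atoms on an exo path; C2-C7, C8-C9 and C1-C6 drop to single bonds, and C9-C1 rises to a double bond.

The forecaster reasoned that bromine would draw electron density out of the double bond and make the ketone a better electron acceptor toward the diene. The methyl group was expected to push density into that double bond and to make the ketone a poorer acceptor. The forecaster expected the electronic effect of the group to be felt strongly at C2. The forecaster concluded that the bromo member would have the lower barrier, and it guessed a value for the gap.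

What follows is electronic energy at ωB97M-V/def2-TZVP on geometries from B3LYP-D3(BJ)/def2-SVP in the gas phase wherever nothing else is named, with each barrier counted from the separated molecules. On the direction of the effect, the blind forecast that the bromo member would have the lower barrier holds: the barrier in electronic energy above the separated molecules at ωB97M-V/def2-TZVP//B3LYP-D3(BJ)/def2-SVP in the gas phase for the methyl member, 23.6 kcal/mol, is higher than that for the bromo member, 22.5 kcal/mol. In the calculation, the barrier in electronic energy above the separated molecules at ωB97M-V/def2-TZVP//B3LYP-D3(BJ)/def2-SVP in the gas phase of the bromo member lies 1.1 kcal/mol below that of the methyl member. The blind forecast of 2.5 kcal/mol for the gap by which the bromo member would lie below the other, both barriers taken in electronic energy above the separated molecules at ωB97M-V/def2-TZVP//B3LYP-D3(BJ)/def2-SVP in the gas phase, came out 1.4 kcal/mol too large, which counts as a hit.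

Charges are IAO charges and bond orders are Wiberg bond orders in the IAO basis, at B3LYP-D3(BJ)/def2-SVP. The bond to ask about next is C8-C2, the one that forms at the carbon bearing the group. C8-C2 at the transition state of the bromo member, 2.46 Å, is longer than that bond at the transition state of the methyl member, 2.40 Å. At the other end of the double bond, C6-C7 at the transition state of the methyl member, 2.12 Å, is longer than that bond at the transition state of the bromo member, 2.08 Å. Inside each member, C8-C2 at the transition state of the methyl member, 2.40 Å, is longer than C6-C7, 2.12 Å, and C8-C2 at the transition state of the bromo member, 2.46 Å, is longer than C6-C7, 2.08 Å. At the transition state of the bromo member, C6-C7 is further along than C8-C2. The transition state is early in both members.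

The atom that bears the group comes next. There, the charge on C2 at the transition state of the methyl member, -0.04 e, is more positive than that at the transition state of the bromo member, -0.15 e. Over the other reacting carbons, the two members are about the same in the charge on C8, the charge on C6 and the charge on C7, all at the transition state. The step ends in the ring-closed products `C[C@@]12CC=C(F)C[C@@H]1CCC2=O` and `O=C1CC[C@@H]2CC(F)=CC[C@]12Br`, and for these the reaction energy in electronic energy between the separate, relaxed molecules of the two sides at ωB97M-V/def2-TZVP//B3LYP-D3(BJ)/def2-SVP in the gas phase for the methyl member, -40.2 kcal/mol, is higher than that for the bromo member, -44.2 kcal/mol. For comparison, the barrier in electronic energy above the separated molecules at B3LYP-D3(BJ)/def2-SVP in the gas phase for the methyl member, 17.0 kcal/mol, is higher than that for the bromo member, 15.8 kcal/mol.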